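The forecaster could see the drawn reaction: `F[C:3]([CH:1]=[CH2:6])=[CH2:5].Fc1ccc(C[CH:7]=[O:9])cc1>>Fc1ccc(C[C@H:7]2[CH2:6][CH:1]=[C:3](F)[CH2:5][O:9]2)cc1`. It could also see which bonds change, the level and the medium. Any computed number stayed hidden from it.

Walk along the diene as drawn. C5 is double bonded to C3, C3 carries the fluorine and is joined to C1, and C1 is double bonded to C6 at the far end. The aldehyde carbon C7 carries one hydrogen and a methylene arm that ends in a fluorinated benzene ring, and it is double bonded to O9. C6 meets C7 and C5 meets O9, so C6-C7 and C5-O9 form and a ring of six atoms closes in the product. C1-C3 rises to a double bond, and C6-C1, C3-C5 and C7-O9 each drop to a single bond.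

As drawn, from left to right, this step is a hetero-Diels-Alder reaction of a diene with a heterodienophile. Partner A is `[CH2:6]=[CH:1][C:3](=[CH2:5])F`, which bears C1, C3, C5 and C6, and partner B is `[O:9]=[CH:7]Cc1ccc(F)cc1`, which bears C7 and O9.

The forecaster reasoned that a carbonyl group would be a poor partner for a plain diene. The forecaster argued that the carbon-oxygen double bond would be strong and that the orbital match would be weak. The fluorine on C3 was thought to do little for the barrier. A free energy counted from separated molecules should also carry an entropic penalty on top of the electronic barrier. The forecaster concluded that these costs would stack up in the barrier. The forecaster expected C7 to be the electrophilic end of the carbonyl and, probably mistakenly, C6 the more nucleophilic end of the diene (π donation from the fluorine on C3 favours C5 instead). It reasoned that C6-C7 should therefore be the shorter contact at the transition state. Oxygen bonding was expected to trail, so C5-O9 should stand longer. The forecaster judged that the transition state would be central overall, with the ring still unclosed.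

Now to the calculation. For the energies, energies are given in free energy (low modes after Grimme, 1 atm) at ωB97M-V/def2-TZVP//B3LYP-D3(BJ)/def2-SVP in the gas phase and a barrier is counted from the separated molecules, unless something else is named. The balance of the whole step comes out as a -7.2 kcal/mol reaction energy at ωB97M-V/def2-TZVP//B3LYP-D3(BJ)/def2-SVP in the gas phase, in free energy (low modes after Grimme, 1 atm), between the separate, relaxed molecules of the two sides. On the orbitals of the two partners, the gap from the HOMO of partner A to the LUMO of partner B at B3LYP-D3(BJ)/def2-SVP, 5.5 eV, and the gap from the HOMO of partner B to the LUMO of partner A at B3LYP-D3(BJ)/def2-SVP, 5.5 eV, are about the same.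

The climb itself can be split into what each partner pays to reach its shape at the saddle point and what the two partners get back from each other. The 28.0 kcal/mol of electronic energy to distort partner A, the 16.6 kcal/mol of electronic energy to distort partner B and the electronic interaction energy of -24.5 kcal/mol between them add up to the barrier of 20.1 kcal/mol in electronic energy above the separated molecules at B3LYP-D3(BJ)/def2-SVP in the gas phase. Going from the gas phase to the SMD (solvation model based on density) continuum model of acetonitrile at B3LYP-D3(BJ)/def2-SVP, in electronic energy, raises the barrier, counted from the separated molecules, by 1.2 kcal/mol. For the other solvent, going from the gas phase to the SMD (solvation model based on density) continuum model of toluene at B3LYP-D3(BJ)/def2-SVP, in electronic energy, raises the barrier, counted from the separated molecules, by 1.1 kcal/mol.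

Free energy is the figure a chemist planning a reaction wants. One set of structures, the saddle point and the minima on both sides as optimised at B3LYP-D3(BJ)/def2-SVP, gives a barrier in free energy (low modes after Grimme, 1 atm) above the separated molecules in the gas phase of 36.9 kcal/mol at B3LYP-D3(BJ)/def2-SVP, 44.6 kcal/mol at M06-2X/def2-TZVP, 35.4 kcal/mol at PBE0-D3(BJ)/def2-SVP, 40.7 kcal/mol at ωB97X-D/def2-SVP and 44.4 kcal/mol at ωB97M-V/def2-TZVP. The blind forecast of 36.0 kcal/mol for the barrier in free energy (low modes after Grimme, 1 atm) above the separated molecules at ωB97M-V/def2-TZVP//B3LYP-D3(BJ)/def2-SVP in the gas phase turned out 8.4 kcal/mol too low.

Next comes the shape of the path. The path runs in one stage. The transition state on it is the endo one, with the reacting atoms in a ring of six. The optimised structure has C6-C7 measuring 2.01 Å at the transition state. The forecast of 2.05 Å for C6-C7 turned out 0.04 Å too long, which counts as a hit. On the oxygen side, the same structure has C5-O9 measuring 2.06 Å. The forecast of 2.50 Å for C5-O9 turned out 0.44 Å too long. For scale, the finished ring has C6-C7 measuring 1.54 Å at the product end of the path and C5-O9 measuring 1.41 Å.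

How far have the new bonds come at the saddle point? Bond orders are Wiberg bond orders in the IAO basis and charges are IAO charges, at B3LYP-D3(BJ)/def2-SVP. The two new bonds show a bond order of 0.49 for C6-C7 at the transition state and a bond order of 0.35 for C5-O9. Inside the old diene, the calculation has a bond order of 1.38 for C1-C3, a bond order of 1.40 for C6-C1 and a bond order of 1.44 for C3-C5. The old carbonyl shows a bond order of 1.43 for C7-O9.

On charge, partner A has given up 0.21 e of charge at the transition state, and partner B has taken up 0.21 e of charge at the transition state. The two atoms of the carbon-oxygen contact can be followed one at a time. C5 starts with a charge of -0.35 e on C5 at the reactant end of the path and stands at a charge of -0.17 e on C5 at the transition state. O9 starts with a charge of -0.38 e on O9 at the reactant end of the path and stands at a charge of -0.45 e on O9 at the transition state.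

Progress along each new bond can also be put as a share. C6-C7 stands at 50% of its change in bond order, and C5-O9 stands at 35% of its change in bond order. On average the two forming bonds stand at 43% of their change in bond order, and the structure has a synchronicity of 0.83 at the transition state. As for where the saddle point sits along the path, the blind forecast that the transition state would be central holds: the saddle point is central.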